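Look at the step as drawn: `[Pd+:5](<-[P:4](C)(C)C)([c:1]1cc(-c2cnc(NC(=O)C)s2)cc2CN(C(c21)=O)[C@@H](C)C1CC1)<-[OH:2][B-:3]1(OCCO1)[c:6]1ccc(cc1)F>>[Pd:5](<-[P:4](C)(C)C)([c:6]1ccc(F)cc1)([c:1]1c2C(N(Cc2cc(c1)-c1cnc(s1)NC(=O)C)[C@H](C1CC1)C)=O)<-[OH:2][B:3]1OCCO1`. Begin at the far end, with the acetamide group, whose nitrogen sits on the thiazole ring, on the carbon between sulfur and ring nitrogen. From the carbon next to sulfur, a single bond leads you to a benzene ring fused to a lactam. The lactam nitrogen carries a stereocentre bearing a methyl group and a cyclopropyl ring. Now follow the lactam carbonyl to its ring carbon, and take one step along the benzene ring: you have reached C1, the carbon held by the metal. What happens here is the transmetalation of an aryl boronate to palladium. What else sits on Pd5? Pd5 carries trimethylphosphine through P4. The third arm is the hydroxyl oxygen O2, which gives both electrons to Pd5 and stays bonded to B3. That boron holds the two oxygens of a glycol ring and, through C6, a fluorophenyl ring, the group that travels. The drawing puts a plus on Pd5 and a minus on B3, and the end structure has neither. Coordinates and energies were computed with a neural network potential, OrbMol v2. Where is the travelling carbon when you start? At the start C6 is bound to B3 and already reaches the fourth site on Pd5. Pd5-C6 passes from 2.33 Å at the outset to 2.15 Å at the top and to 2.05 Å at the finish. And what becomes of its tie to boron? At the outset C6-B3 is 1.64 Å, at the top 2.01 Å. The bond Pd5-C6 is completed, and C6-B3 is lost. What shape does the metal take at the saddle? At the top the four atoms on Pd5 pair off, C6 across from P4 and O2 across from C1. At the top the angle C1-Pd5-C6 comes to 90°; it is 105° at the outset and 83° at the finish. How do the bonds that stay in place behave? Pd5-C1 is 1.98 Å at the outset, 1.97 Å at the top and 1.97 Å at the finish. At the outset Pd5-P4 is 2.22 Å, at the top 2.27 Å, at the finish 2.34 Å. Pd5-O2 passes from 2.11 Å at the outset to 2.15 Å at the top. The potential approximates ωB97M-V in def2-TZVPD. Now for the energies. Energies are gas-phase electronic energy, measured from the first minimum. On the way across you pass a saddle point 11.8 kcal/mol above the start. The barrier is that of a single initial conformer. And how do the two ends compare? The end minus the start is 0.0 kcal/mol, too little to call one the lower. This is one step of the cycle, from a complex treated as already formed.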